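A: On seeing `O(c1c2c(ccc(c2cc(C)c1)-c1[c:11]([O:5][C:3](C)([CH:1]=[CH2:4])C)[cH:2][c:10]2[c:6]([C@H](N[C@H](C)C2)C)c1OC)OC)C>>Cc1cc(OC)c2c(c1)c(ccc2OC)C1[C:11]([C@H:2]([CH2:4][CH:1]=[C:3](C)C)[C:10]2C[C@@H](C)N[C@H](C)[C:6]=2C=1OC)=[O:5]`, the forecaster reasoned that the benzene ring would give way to a cyclohexadienone, with no tautomerisation to follow in this step.

B: The change drawn is a Claisen rearrangement of an allyl aryl ether. Which bonds does the drawing change?

A: C4-C2 forms between the terminal methylene carbon C4 and the ring carbon C2, which bears hydrogen in the reactant. C3-O5 breaks at the carbon that carries two methyl groups. O5-C11 turns into a double bond, C1-C3 becomes double and C4-C1 drops to a single bond. C11-C2 and C2-C10 drop to single bonds.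

B: What did the forecaster make of losing the benzene ring?

A: It expected that loss to count against the step.

B: And the two methyl groups on C3?

A: The forecaster argued that the bond from O5 to a tertiary carbon should be weak. It reasoned that the allyl fragment could carry partial positive charge at C3 in the transition state. It thought the alkoxy and alkyl groups on the ring would help stabilise a polarised transition state.

B: Where would all that put the barrier?

A: The forecaster concluded that the weakening of the carbon-oxygen bond should dominate. It expected a barrier below that of the parent system.

B: And the look of the transition state?

A: The forecaster pictured a dissociative structure with an allyl fragment held between a phenoxy-like oxygen and the ortho carbon. It expected C3-O5 to be stretched well beyond its normal length. It guessed C4-C2 to be similarly long and slightly longer, because the breaking bond should run ahead of bond formation.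

B: Then to the calculation. What stands behind its numbers?

A: OrbMol v2 (a neural network potential) produced the geometries and energies. The zero is the reactant-side minimum, with gas-phase electronic energy. One starting conformer underlies the barrier.

B: How high is the climb?

A: The step needs a barrier of 32.2 kcal/mol. The blind forecast of 30.0 kcal/mol for the barrier came out 2.2 kcal/mol too low.

B: And the product against the reactant?

A: The calculation adds a reaction energy that comes to 3.0 kcal/mol between the two end minima.

B: What of the bonds at the saddle point?

A: GFN2-xTB supplied the Wiberg bond orders. The transition state has C4-C2 with a bond order of 0.32 at the saddle point and C3-O5 with a bond order of 0.29. In the ring the same structure shows C11-C2 with a bond order of 1.20, C2-C10 with a bond order of 1.25 and C10-C6 with a bond order of 1.52. The allyl carbons have C1-C3 with a bond order of 1.39 and C4-C1 with a bond order of 1.50, and the oxygen has O5-C11 with a bond order of 1.43.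

B: Now the lengths. What of the forming bond?

A: The optimised structures have C4-C2 at 1.57 Å at the end of the path and C4-C2 measuring 2.19 Å at the saddle. The forecast of 2.45 Å for C4-C2 turned out 0.26 Å too long.

B: And the breaking bond?

A: Here the computation shows C3-O5 of length 1.45 Å in the path's first minimum and C3-O5 measuring 2.10 Å in the transition structure. The forecast of 2.40 Å for C3-O5 ended up 0.30 Å too long. The potential approximates ωB97M-V with def2-TZVPD. A shift fitted to DFT on steps of this kind lowered the energy of the saddle point by three tenths of a kcal/mol.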